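`FC(F)(F)/[CH:8]=[CH:2]/[CH:4]=[CH2:6].C1CC1[CH:3]=[O:7]`

Study note, one step. Reading the drawing: C8 of the diene carries a trifluoromethyl group, C6 at the other end is an unsubstituted methylene, and C2 and C4 between them carry one hydrogen each. The carbonyl carbon C3 of the aldehyde carries a cyclopropyl ring and one hydrogen, and O7 is its carbonyl oxygen. The step as drawn: `FC(F)(F)/[CH:8]=[CH:2]/[CH:4]=[CH2:6].C1CC1[CH:3]=[O:7]>>FC(F)(F)[C@@H:8]1[CH:2]=[CH:4][CH2:6][O:7][C@@H:3]1C1CC1`. The step drawn here, read from left to right, is a hetero-Diels-Alder reaction of a diene with a heterodienophile.

Left side: two separate molecules, the open-chain diene `[CH2:6]=[CH:4]/[CH:2]=[CH:8]/C(F)(F)F`, with its C8-C2 double bond drawn trans, and cyclopropanecarbaldehyde `[O:7]=[CH:3]C1CC1`. Right side: one molecule, `FC(F)(F)[C@@H:8]1[CH:2]=[CH:4][CH2:6][O:7][C@@H:3]1C1CC1`, a six-membered ring of five carbons and one oxygen. Two new bonds close that ring: C8-C3 forms between the substituted diene end and the carbonyl carbon, and C6-O7 forms between the methylene end and the oxygen. No bond breaks outright. C8-C2 drops to a single bond, C4-C6 drops to a single bond, and C2-C4 rises to a double bond. C3-O7 drops to a single bond, an ether link in the ring. C8 and C3 are neighbouring stereocentres in the product, each drawn with a defined configuration.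

The energies are electronic, in the gas phase; reaction energies are differences between the separate, relaxed molecules of the two sides; only the level of the energy changes: the geometries are those of B3LYP-D3(BJ)/def2-SVP. This step's reaction energy is -23.2 kcal/mol at B3LYP-D3(BJ)/def2-SVP and -14.6 kcal/mol at B3LYP-D3(BJ)/def2-TZVP; the shift is +8.6 kcal/mol. Over 648 counted steps of this class, the shift has its median at +6.6 kcal/mol; +4.2 kcal/mol to +7.8 kcal/mol holds eight of ten; this step is among those counted and lies over that span. With a further step of this class in hand, the estimate of the reaction energy at B3LYP-D3(BJ)/def2-TZVP is the value at B3LYP-D3(BJ)/def2-SVP plus 6.6 kcal/mol, with a margin of 2.4 kcal/mol, that span's farthest reach from its median; the margin is on the shift between the two levels alone, not on how accurate either level is. On this step: -23.2 kcal/mol plus 6.6 kcal/mol gives -16.6 kcal/mol, against -14.6 kcal/mol at B3LYP-D3(BJ)/def2-TZVP, 2.0 kcal/mol away, inside the margin; a step beyond the span's end nearer the median can still lie inside the margin, which is the span's longer side. This step's reaction energy is better taken from ωB97M-V/def2-TZVP, which on the same geometries gives -24.1 kcal/mol.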